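`CO/[C:9](=[N:3]\C)[N-:2][N+:8]#[C:1]c1ccc(F)cc1`

Which groups sit on the reacting atoms? C1 carries a phenyl ring with fluorine para to the point of attachment, N3 carries a methyl group, and C9, the carbon between N2 and N3, carries a methoxy group. The step as drawn is `CO/[C:9](=[N:3]\C)[N-:2][N+:8]#[C:1]c1ccc(F)cc1>>CO[c:9]1[n:3](C)[c:1](-c2ccc(F)cc2)[n:8][n:2]1`. The step drawn here, read from left to right, is a ring closure of an N-imidoyl nitrile imine to a 4H-1,2,4-triazole.

What is the reactant? The reactant `C/[N:3]=[C:9](/[N-:2][N+:8]#[C:1]c1ccc(F)cc1)OC` is an open chain of five atoms in the order C1, N8, N2, C9, N3. N8 bears a formal positive charge and N2 a formal negative charge, and the molecule is neutral overall. C1 has two neighbours, N8 and the phenyl ring; N3 also has two, C9 and the methyl carbon. C1-N8 is drawn as a triple bond, C9-N3 as a double bond and N2-C9 as a single bond.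

Which bonds change? A new bond joins the two ends of that chain: C1-N3 forms. With the product written in alternating single and double bonds, C1-N8 drops to a double bond, C9-N3 drops to a single bond and N2-C9 rises to a double bond.

What is new in the product? The product `CO[c:9]1[n:2][n:8][c:1](-c2ccc(F)cc2)[n:3]1C` holds a five-membered ring and carries no formal charges. C1 now has three neighbours, and N3, bearing its methyl group, stands between the carbon with the fluorophenyl ring and the carbon with the methoxy group.

Both barriers start from the reactant at its lowest located minimum; B3LYP-D3(BJ)/def2-SVP is the level of geometries, harmonic frequencies and energies alike; the gas is ideal, 1 atm, 298.15 K; in this class one molecule passes through the saddle point. The Gibbs free energy of activation is the electronic barrier plus the changes in zero-point energy and thermal enthalpy, plus the entropy term, which is minus the temperature times the change in entropy. For this step the calculation gives 5.6 kcal/mol in electronic energy and 6.3 kcal/mol in free energy: its correction is +0.7 kcal/mol. One molecule keeps its translation and nearly all its rotation: the entropy term alone comes to +1.6 kcal/mol.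

Among 65 steps of this class the correction runs from 0.0 kcal/mol to +1.2 kcal/mol in four cases of five, with +0.6 kcal/mol as its median; the step told here lies inside that range. An estimate for a further step of the class: its electronic barrier and 0.6 kcal/mol on top, give or take 0.6 kcal/mol; at least four counted steps in five bear that out. The rule's answer for this step is 6.2 kcal/mol, the calculated barrier 6.3 kcal/mol; they part by 0.1 kcal/mol: inside the margin.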